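Start with what you can see. Look at the azide `CC(C)[N:3]=[N+:5]=[N-:1]` and the alkyne `Fc1cc(F)cc(C[C:6]#[CH:9])c1`. What sits on the reacting atoms? N3 carries the isopropyl group, N5 stands in the middle of the azide, and N1 at its end carries no group. On the alkyne, C6 bears the difluorobenzyl group and C9 bears only a hydrogen.

How can these two meet? You can draw two orientations. In `CC(C)[N:3]=[N+:5]=[N-:1].Fc1cc(F)cc(C[C:6]#[CH:9])c1>>CC(C)[n:3]1[n:5][n:1][c:6](Cc2cc(F)cc(F)c2)[cH:9]1`, the substituted carbon at terminal nitrogen path, N3-C9 forms and N1-C6 forms. In `CC(C)[N:3]=[N+:5]=[N-:1].Fc1cc(F)cc(C[C:6]#[CH:9])c1>>CC(C)[n:3]1[n:5][n:1][cH:9][c:6]1Cc1cc(F)cc(F)c1`, the substituted carbon at substituted nitrogen path, N3-C6 forms and N1-C9 forms. Either way two bonds form and a ring of five atoms closes. What differs is where the groups end up. In the product of the substituted carbon at substituted nitrogen path, the two groups stand on the neighbouring ring atoms N3 and C6. In the product of the other path, C9 with its hydrogen lies between them.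

What would a forecaster say from the structures alone? The forecaster reasoned that electronics would give a slight tilt toward the substituted carbon at substituted nitrogen path. It argued that the branched isopropyl group on N3 would press against the difluorobenzyl group on C6 on that path. It thought that this penalty would outweigh the tilt. The forecaster expected that the substituted carbon at terminal nitrogen path would have the lower barrier. It also guessed a size for the gap.

The level is ωB97M-V/def2-TZVP//B3LYP-D3(BJ)/def2-SVP in the gas phase, the energies are given in electronic energy and a barrier is counted from the separated molecules, unless something else is named. The blind forecast that the substituted carbon at terminal nitrogen path would have the lower barrier does not hold: the barrier in electronic energy above the separated molecules at ωB97M-V/def2-TZVP//B3LYP-D3(BJ)/def2-SVP in the gas phase on the substituted carbon at substituted nitrogen path, 17.7 kcal/mol, is lower than that on the substituted carbon at terminal nitrogen path, 20.0 kcal/mol. As to the size of the gap, the blind forecast of 1.3 kcal/mol for the gap by which the substituted carbon at terminal nitrogen path would lie below the other, both barriers taken in electronic energy above the separated molecules at ωB97M-V/def2-TZVP//B3LYP-D3(BJ)/def2-SVP in the gas phase, came out 3.6 kcal/mol too large.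

Now follow each path to its saddle point. How far have the bonds come there? By bond order is meant the Wiberg bond order in the IAO basis, at B3LYP-D3(BJ)/def2-SVP. The substituted carbon at terminal nitrogen path shows N3-C9 at 2.17 Å and N1-C6 at 2.21 Å at the transition state of the substituted carbon at terminal nitrogen path. At the transition state of the substituted carbon at terminal nitrogen path, N3-C9 and N1-C6 are about equally far along. Take the forming bonds as a pair: the two forming bonds have made 22% of their change in bond order on average at the transition state of the substituted carbon at terminal nitrogen path.

Switch to the other orientation, and you find N3-C6 at 2.23 Å and N1-C9 at 2.11 Å at the transition state of the substituted carbon at substituted nitrogen path. Here, at the transition state of the substituted carbon at substituted nitrogen path, N1-C9 and N3-C6 are about equally far along. As a pair, the two forming bonds have made 23% of their change in bond order on average at the transition state of the substituted carbon at substituted nitrogen path.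

Where do the two paths stand, then? The substituted carbon at substituted nitrogen path is favoured over the substituted carbon at terminal nitrogen path, of the paths computed, and the barrier in electronic energy above the separated molecules at ωB97M-V/def2-TZVP//B3LYP-D3(BJ)/def2-SVP in the gas phase of the substituted carbon at substituted nitrogen path lies 2.3 kcal/mol below that of the substituted carbon at terminal nitrogen path.

What sets the two saddle points apart? Begin with the progress of the forming bonds: the mean share of their change in bond order that the two forming bonds have made at the transition state of the substituted carbon at terminal nitrogen path, 22%, and that at the transition state of the substituted carbon at substituted nitrogen path, 23%, are about the same. Next comes the balance between them: the synchronicity at the transition state of the substituted carbon at substituted nitrogen path, 0.91, is smaller than that at the transition state of the substituted carbon at terminal nitrogen path, 0.97. As for the position along the path, the transition state is early in both paths.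

And the products? The reaction energy in electronic energy between the separate, relaxed molecules of the two sides at ωB97M-V/def2-TZVP//B3LYP-D3(BJ)/def2-SVP in the gas phase on the substituted carbon at terminal nitrogen path, -75.7 kcal/mol, and that on the substituted carbon at substituted nitrogen path, -76.3 kcal/mol, are about the same.

What does the level of the geometries give for the barriers? The barrier in electronic energy above the separated molecules at B3LYP-D3(BJ)/def2-SVP in the gas phase on the substituted carbon at substituted nitrogen path, 11.0 kcal/mol, is lower than that on the substituted carbon at terminal nitrogen path, 14.0 kcal/mol.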